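Groups on the reacting atoms, as drawn in `CC[C:9]#[N+:7][N-:2]C.Fc1ccc([C:6]#[CH:8])cc1>>CC[c:9]1[n:7][n:2](C)[cH:8][c:6]1-c1ccc(F)cc1`: an ethyl group, attached through its methylene carbon, on C9 and a methyl group on N2, at the two ends of one molecule; a para-fluorophenyl group on C6 and a hydrogen on C8, at the two ends of the triple bond of the other. N7, in the middle of the chain, carries no group of its own. The one molecule is an open chain of three heavy atoms between its two groups: C9 is triple-bonded to N7, N7 is singly bonded to N2, and the drawing puts a formal positive charge on N7 and a formal negative charge on N2. The other is para-fluorophenylacetylene, an alkyne whose triple bond runs between C6 and C8, with C6 attached directly to the benzene ring. In the reaction the two chain ends attach to the two alkyne carbons: C9-C6 forms, joining the ethyl-bearing carbon to the aryl-bearing carbon, and N2-C8 forms, joining the methyl-bearing nitrogen to the carbon with the hydrogen. In the same step C9-N7 drops to a double bond, C6-C8 drops to a double bond, and the formal charges on N7 and N2 disappear. The product has a new five-membered ring, built from the three atoms of the chain and the two alkyne carbons.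

Of this reaction's class 33 reactions are computed by us and summarised on a card (the numbers of one class's reactions, counted together); each is, as drawn, a 1,3-dipolar cycloaddition of a nitrile imine to an alkyne; these reactions all pair a nitrile imine with a terminal alkyne; for each the path counted is the one that bonds the substituted carbon of the alkyne to the carbon end of the dipole; each holds 10 to 15 non-hydrogen atoms in all. The level is ωB97M-V/def2-TZVP//B3LYP-D3(BJ)/def2-SVP in the gas phase, the energies are electronic, and a barrier counts from the separated molecules. The card's barriers: median 5.5 kcal/mol; eight in ten from 1.5 kcal/mol to 9.4 kcal/mol. Tried on its own members, each left out in turn, the median of the others misses the calculated barrier by 2.3 kcal/mol on the mean; 52% of these estimates lie within two kcal/mol. Left out in its turn, this reaction is given 5.4 kcal/mol. Calculated, this reaction's barrier is 6.5 kcal/mol. The range of eight in ten of the card's barriers has this one inside it. The estimate stands 1.1 kcal/mol too low, which is smaller than the 2.3 kcal/mol that the card errs by on the mean. At the saddle point, in eight of ten of the card's reactions C9-C6 measures between 2.32 Å and 2.47 Å; the card's estimate is 2.36 Å, the calculated length 2.40 Å; in eight of ten of the card's reactions N2-C8 measures between 2.28 Å and 2.45 Å; the card's estimate is 2.38 Å, the calculated length 2.31 Å.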